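`[CH:7]#[N+:8][CH2-:4].Fc1cc(F)cc(C[C:5]#[CH:3])c1>>Fc1cc(F)cc(C[C:5]2=[CH:3][CH2:4][N:8]=[CH:7]2)c1`

`C[C:7]#[N+:8][CH2-:4].Fc1cc(F)cc(C[C:5]#[CH:3])c1>>C[C:7]1=[N:8][CH2:4][CH:3]=[C:5]1Cc1cc(F)cc(F)c1`

As drawn, from left to right, either reaction is a 1,3-dipolar cycloaddition of a nitrile ylide to an alkyne.

The hydrogen member and the methyl member differ at a single position: C7 of the nitrile ylide carries a hydrogen atom in the hydrogen member and a methyl group in the methyl member. In each ylide C7 is triply bonded to N8, which bears a positive formal charge, and N8 is singly bonded to C4, a methylene end with a negative formal charge. The second molecule, identical in both members, is a terminal alkyne: C3 carries a hydrogen atom, and C5 carries a methylene linker to a phenyl ring with two fluorine atoms, each meta to that linker. Two bonds form in either reaction, C7-C5 and C4-C3, and no bond breaks as drawn. C5-C3, a triple bond in the alkyne, is a double bond in the product. The varied group stands directly on a reacting atom, C7, one end of the new bond C7-C5. Each product is a neutral five-membered ring of four carbon atoms and one nitrogen atom. Within that ring, N8 is an imine nitrogen whose carbon partner is C7, C4 is a ring methylene, and C5 bears the side chain with the fluorinated phenyl ring.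

Which barrier is the lower is said only for gaps over 1.0 kcal/mol; all barriers here are electronic energies from one level, B3LYP-D3(BJ)/def2-SVP; the geometries come from the gas phase for both media; a barrier means, for both members, the height above the separated molecules. The hydrogen member's barrier stands at 5.5 kcal/mol and the methyl member's at 2.9 kcal/mol in the gas phase; the gap is 2.6 kcal/mol, and the lower barrier is the methyl member's. In a conductor-like polarizable continuum model of acetonitrile one finds a barrier of 8.2 kcal/mol for the hydrogen member and of 5.2 kcal/mol for the methyl member: the methyl member has the lower barrier, by 3.0 kcal/mol. With the change of medium the hydrogen member's barrier moves by +2.7 kcal/mol and the methyl member's by +2.3 kcal/mol: the gap (the methyl member's barrier less the hydrogen member's) goes from -2.6 kcal/mol to -3.0 kcal/mol and so moves by 0.4 kcal/mol. Taking the counted pairs of the class together, 260 pairs of 262 reactions, a single barrier moves by a median of 1.8 kcal/mol, the gap of a pair by a median of 0.4 kcal/mol, signs left aside; eight of ten gaps stay within 0.8 kcal/mol; the order that is called in the gas phase, in 177 pairs, stands in the conductor-like model of acetonitrile in 162, is turned round in none and is too close to call in 15; this pair is one of those counted. When a further pair of the class is taken up, the gap in the conductor-like model of acetonitrile is estimated as the gap in the gas phase, plus or minus 0.8 kcal/mol in eight cases of ten; the barriers themselves move at least twice as far: 1.8 kcal/mol in the median against 0.4 kcal/mol; how true the continuum model is lies outside these numbers. This pair's own move of the gap, 0.4 kcal/mol, lies within the 0.8 kcal/mol that covers eight cases of ten; the methyl member has the lower barrier in the gas phase and in the conductor-like model of acetonitrile alike: the order holds.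

How often such an estimate holds was counted on some computed cases of the class; for further cases it may hold less often.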